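On seeing `CN(C)C(=O)[CH:8]=[N+:4]=[N-:9].COC(=O)OC[C:5]#[CH:2]>>COC(=O)OC[C:5]1=[CH:2][N:9]=[N:4][C@H:8]1C(=O)N(C)C`, the forecaster thought that both new bonds would be forming at a single saddle point. As drawn, from left to right, this step is a 1,3-dipolar cycloaddition of a diazo compound to an alkyne. Partner A is `CN(C)C(=O)[CH:8]=[N+:4]=[N-:9]`, which bears N4, C8 and N9, and partner B is `[CH:2]#[C:5]COC(=O)OC`, which bears C2 and C5.

The drawing can be read plainly. C8 carries a hydrogen and the dimethylamide group, and it is joined to N4, which is joined to the end nitrogen N9. C2 is the terminal alkyne carbon with its hydrogen, and C5 carries the methylene that leads to the carbonate group. In the product C8 is bonded to C5 and N9 is bonded to C2, so the two partners have closed a five-membered ring. C8-N4 drops to a single bond, and C8 is now a stereocentre with one hydrogen. The triple bond C5-C2 of partner B is drawn double in the product.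

The forecaster reasoned that the amide group on C8 would lower the frontier orbitals of the dipole. It reasoned that the dipole would accept electrons from the filled orbital of the alkyne. The forecaster argued that N9 would be the better acceptor and C2 the better donor, and it thought that the substituent on C5 would hinder close approach. Both new bonds should still be long at the saddle point, and the C8-C5 distance should be a little longer than the N9-C2 distance. The forecaster pictured the alkyne carbons only beginning to bend. The forecaster concluded that the transition state would be central. The forecaster judged that neither partner was strongly activated, and it expected a barrier somewhat above the middle of the range for stabilised diazo compounds with unactivated alkynes. The forecaster expected the count from the complex to add a little because the complex should lie below the separated partners.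

Now the calculated saddle point. At the transition state the reacting atoms form a ring of five atoms, and the calculation has the amide carbonyl s-trans, its oxygen on the side of its bond to C8 away from the double bond C8-N4. For the carbon end of the ring, the optimised structure has a C8-C5 distance of 2.26 Å at the transition state. The forecast of 2.35 Å for C8-C5 is 0.09 Å longer than the calculated value and counts as a hit. The nitrogen end comes next, with an N9-C2 distance of 2.23 Å. The forecast of 2.25 Å for N9-C2 is 0.02 Å longer than the calculated value and counts as a hit. Once the ring has closed, the path ends with a C8-C5 distance of 1.50 Å at the product end of the path and an N9-C2 distance of 1.42 Å.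

By bond order is meant the Wiberg bond order in the IAO basis, by charge the IAO charge, at B3LYP-D3(BJ)/def2-SVP. The two new bonds show C8-C5 with a bond order of 0.31 at the transition state and N9-C2 with a bond order of 0.30. The bonds of the starting partners stand at C8-N4 with a bond order of 1.28, C5-C2 with a bond order of 2.52 and N4-N9 with a bond order of 2.28. Measured against the whole path, C8-C5 stands at 30% of its change in bond order, and N9-C2 stands at 26% of its change in bond order. On average the two forming bonds stand at 28% of their change in bond order, with a synchronicity of 0.93 at the transition state. The blind forecast that the transition state would be central does not hold: the saddle point is early.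

The charges come next. Partner A has given up 0.09 e of charge at the transition state, and partner B has taken up 0.09 e of charge at the transition state. Judged by this net flow of charge, the forecast that the dipole would accept electrons from the alkyne does not hold. On C8 the calculation sets a charge of -0.29 e on C8 at the reactant end of the path beside a charge of -0.19 e on C8 at the transition state. On C2 it sets a charge of -0.21 e on C2 at the reactant end of the path beside a charge of -0.24 e on C2 at the transition state. Partner A brings the HOMO of partner A at -6.5 eV at B3LYP-D3(BJ)/def2-SVP and the LUMO of partner A at -1.9 eV at B3LYP-D3(BJ)/def2-SVP. Partner B brings the HOMO of partner B at -7.7 eV at B3LYP-D3(BJ)/def2-SVP and the LUMO of partner B at 0.3 eV at B3LYP-D3(BJ)/def2-SVP. Between the two partners, the gap from the HOMO of partner B to the LUMO of partner A at B3LYP-D3(BJ)/def2-SVP, 5.7 eV, is smaller than the gap from the HOMO of partner A to the LUMO of partner B at B3LYP-D3(BJ)/def2-SVP, 6.8 eV.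

The remaining question is the energy. Unless something else is named, barriers are counted from the complex of the two partners and given in electronic energy, in the gas phase, at ωB97M-V/def2-TZVP//B3LYP-D3(BJ)/def2-SVP. Bending the partners into their shapes at the saddle point has its cost, and the electronic distortion energy of partner A at B3LYP-D3(BJ)/def2-SVP in the gas phase, 21.9 kcal/mol, is larger than that of partner B, 12.1 kcal/mol. Against that cost stands an electronic interaction energy of -25.1 kcal/mol between the two distorted partners at the transition state at B3LYP-D3(BJ)/def2-SVP in the gas phase. Over the whole step the calculation has a reaction energy that comes to -47.8 kcal/mol in electronic energy between the minima at the two ends of the path at ωB97M-V/def2-TZVP//B3LYP-D3(BJ)/def2-SVP in the gas phase. Last comes the climb itself. With the saddle point and the minima on both sides kept as optimised at B3LYP-D3(BJ)/def2-SVP, the barrier in electronic energy above the complex of the two partners in the gas phase comes to 19.1 kcal/mol at B3LYP-D3(BJ)/def2-SVP, 19.9 kcal/mol at M06-2X/6-31G(d), 22.7 kcal/mol at ωB97X-D/6-311+G(d,p), 24.0 kcal/mol at ωB97X-D/def2-TZVP and 21.5 kcal/mol at ωB97M-V/def2-TZVP. The blind forecast of 19.5 kcal/mol for the barrier in electronic energy above the complex of the two partners at ωB97M-V/def2-TZVP//B3LYP-D3(BJ)/def2-SVP in the gas phase lies 2.0 kcal/mol under the calculated value and counts as a hit.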